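The forecaster could see the two drawn structures, the bonds that change, and the method to be used; no energy, no distance and no bond order of the calculation was available to it. The reactant is `[H]/N=[C:5](/C/[C:8](N)=[N:4]\N)[OH:6]`, an open chain. C5 bears the hydroxyl oxygen O6 and an imino nitrogen. A methylene group joins C5 to C8. C8 bears an amino group and is doubly bonded to N4, and N4 carries a further amino group. The product is `[H]/N=[C:5]1/C[C:8]1(N)[N:4](N)[OH:6]`. Reading one structure against the other gives the bond changes. C5-C8 forms, and with the methylene carbon it closes a ring of three carbons. C5-O6 breaks. O6-N4 forms, so the hydroxyl group moves from carbon to nitrogen. C8-N4 drops to a single bond. The four reacting atoms C5, C8, N4 and O6 make up a ring of four atoms at the transition state.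

From these structures the forecaster reasoned toward the barrier. It reasoned that three bonds would have to change at once over the four-atom array. The forecaster judged this arrangement to be unfavourable in orbital terms, and it thought that closing the small ring would add a further cost. It argued that the neighbouring groups should help only slightly: the imino nitrogen and the hydroxyl group might support positive character at C5, and the amino group on C8 might feed electrons toward C8. The forecaster concluded that none of this would compensate for the loss of the carbon-oxygen bond. It therefore expected a product lying above the reactant and a transition state reached late. From that position on the path the forecaster inferred that the new carbon-carbon contact should already be short, somewhere between the separation of two carbons across a methylene group and the length of a bond in a three-membered ring. The carbon-oxygen bond was expected to be stretched beyond its normal length.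

The geometry of the saddle point comes first. The calculation gives C5-C8 at 1.55 Å and O6-N4 at 2.08 Å and C5-O6 at 1.84 Å at the transition state. For reference, the breaking bond starts as C5-O6 at 1.36 Å at the reactant end of the path, and the ring bond ends as C5-C8 at 1.48 Å at the product end of the path. The stationary point has a single imaginary frequency of 683i cm-1, and C5-O6 makes up 56% of the stretching of the three forming and breaking bonds in the imaginary mode.

How far has each bond gone at this point? A convention is needed for that: by bond order is meant the Wiberg bond order in the IAO basis, by charge the IAO charge. The calculation gives C5-C8 with a bond order of 0.77 at the transition state, C5-O6 with a bond order of 0.42 and O6-N4 with a bond order of 0.33. In terms of progress, C5-C8 stands at 82% of its change in bond order, and O6-N4 stands at 35% of its change in bond order. Over the whole set, on average the three forming and breaking bonds stand at 59% of their change in bond order. The oxygen in transit is described by its charge, which the calculation gives as O6 with a charge of -0.47 e at the reactant end of the path and O6 with a charge of -0.63 e at the transition state. As for the course of the reaction, the path has a single stage, and along the path C5-C8 changes before O6-N4.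

The energies come next, and they need a convention as well: unless something else is named, an energy here is an electronic energy at B3LYP-D3(BJ)/def2-SVP in the gas phase, and a barrier is counted from the minimum at the reactant end of the path. The calculation gives a 114.0 kcal/mol barrier in electronic energy above the minimum at the reactant end of the path at B3LYP-D3(BJ)/def2-SVP in the gas phase. The same path ends with a reaction energy of 76.9 kcal/mol in electronic energy between the minima at the two ends of the path at B3LYP-D3(BJ)/def2-SVP in the gas phase.

The items of the forecast can now be taken one by one. On the height of the climb: the blind forecast of 55.0 kcal/mol for the barrier in electronic energy above the minimum at the reactant end of the path at B3LYP-D3(BJ)/def2-SVP in the gas phase came out 59.0 kcal/mol too low. On the place of the saddle point along the path: the blind forecast that the transition state would be late does not hold: the saddle point is central. On the ring-closing distance: the blind forecast of 1.85 Å for C5-C8 at the transition state came out 0.30 Å too long. On the breaking bond: the forecast of 2.00 Å for C5-O6 came out 0.16 Å too long.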